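Notes to self on a cycloaddition and how a blind forecast of it came out. The forecaster could see the two drawn reactants, the product, the list of bonds that change, and the level and medium asked for. It could see no energy, no length and no bond order from the calculation.

The structures come before anything else. The whole reaction is `CC(C)[C:5]([CH:1]=[CH2:9])=[O:7].C1[CH:4]=[CH:2]1>>CC(C)[C:5]1=[CH:1][CH2:9][C@H:4]2C[C@H:2]2[O:7]1`. For the names used from here on, partner A is `[CH2:9]=[CH:1][C:5](=[O:7])C(C)C`, which bears C1, C5, O7 and C9, and partner B is `[CH:2]1=[CH:4]C1`, which bears C2 and C4. Two new bonds appear in the drawing: C9-C4 forms and O7-C2 forms. Inside partner A, C1-C5 rises to a double bond. Of the other three, C9-C1 drops to a single bond, C5-O7 drops to a single bond, and C4-C2 drops to a single bond. The product `CC(C)C1=CC[C@H]2C[C@H]2O1` keeps the three-membered ring and has a new six-membered ring containing oxygen fused to it. At the transition state the reacting atoms form a ring of six atoms, and the approach treated is endo.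

Now the forecast. The forecaster pictured partner A as a four-atom unit closing with its two ends onto the two alkene carbons of partner B. The forecaster reasoned that this unit is polarised, with C9 as its most electrophilic end and O7 as the less willing end. It therefore expected the carbon-carbon contact to be the tighter one at the saddle point, and it expected the carbon-oxygen contact to be considerably longer. On the energy side, the forecaster thought that the three-membered alkene starts out high in energy and would find partial relief as its carbons pyramidalise. From that it expected the saddle point to be reached with small deformation and to lie early on the path. The forecaster judged that the isopropyl group on C5 is remote from the new bonds and should change the electronics hardly at all. The forecaster argued that the lack of an activating group on partner B would keep the barrier from vanishing.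

On to the computed saddle point, geometry before energy. The optimised structure has C9-C4 at 2.14 Å at the transition state, and the forecast of 2.12 Å for C9-C4 came out 0.02 Å too short, which counts as a hit. The other new contact is O7-C2 at 2.27 Å; here the forecast of 2.60 Å for O7-C2 came out 0.33 Å too long. For scale, the finished bonds are C9-C4 at 1.52 Å at the product end of the path and O7-C2 at 1.40 Å.

How far have the bonds come? A convention I need to remember: bond orders are Wiberg bond orders in the IAO basis and charges are IAO charges, at B3LYP-D3(BJ)/def2-SVP. In the calculation, C9-C4 has made 36% of its change in bond order at the transition state, while O7-C2 has made 21% of its change in bond order. Also worth noting that on average the two forming bonds stand at 28% of their change in bond order. Regarding the position of the saddle point: the blind forecast that the transition state would be early holds: this is an early transition state.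

Charge flow between the fragments is the next entry: partner A has taken up 0.12 e of charge at the transition state. The frontier orbitals go with it, since the gap from the HOMO of partner B to the LUMO of partner A at B3LYP-D3(BJ)/def2-SVP, 5.2 eV, is smaller than the gap from the HOMO of partner A to the LUMO of partner B at B3LYP-D3(BJ)/def2-SVP, 6.9 eV.

Energies close the notes. Convention for all of them: barriers are counted from the separated molecules; unless something else is named they are given in electronic energy, in the gas phase, at ωB97M-V/def2-TZVP//B3LYP-D3(BJ)/def2-SVP. The split of the barrier at the geometry level is worth keeping: the 10.3 kcal/mol of electronic energy to distort partner A, the 7.7 kcal/mol of electronic energy to distort partner B and the electronic interaction energy of -12.7 kcal/mol between them add up to the barrier of 5.3 kcal/mol in electronic energy above the separated molecules at B3LYP-D3(BJ)/def2-SVP in the gas phase. The overall reaction has a reaction energy in electronic energy between the separate, relaxed molecules of the two sides at ωB97M-V/def2-TZVP//B3LYP-D3(BJ)/def2-SVP in the gas phase that comes to -54.8 kcal/mol. With the single-point energies the climb comes out as a barrier of 11.4 kcal/mol in electronic energy above the separated molecules at ωB97M-V/def2-TZVP//B3LYP-D3(BJ)/def2-SVP in the gas phase. The blind forecast of 16.0 kcal/mol for the barrier in electronic energy above the separated molecules at ωB97M-V/def2-TZVP//B3LYP-D3(BJ)/def2-SVP in the gas phase came out 4.6 kcal/mol too high.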